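`C1CC1C1([S@@H+:4][SiH2-:6])CC1`

Notes to self on this one. Start with the drawing. Sulfur S4 carries a formal positive charge and three bonds: one to a ring carbon, one to silicon Si6 and one to H4. That ring carbon belongs to a cyclopropane ring and also bears a cyclopropyl group. Si6 carries two hydrogens and a formal negative charge.

The reaction as drawn: `C1CC1C1([S@@H+:4][SiH2-:6])CC1>>C1CC1C1([S:4][SiH3:6])CC1`.

The step drawn here, read from left to right, is a shift of a hydrogen from sulfur to silicon in the Lewis adduct of a silylene with a single thiol molecule, the second half of the insertion into the S-H bond, computed in the gas phase.

As drawn, Si6-H4 forms and S4-H4 breaks, and both formal charges are gone in the product. How high is the saddle point between these two ends? Does that number stay put when the kind of energy changes, or the level, or the medium? Where does the step end up?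

The setting, unless another is named: electronic energy, ωB97M-V/def2-TZVP//B3LYP-D3(BJ)/def2-SVP, the gas phase, with a barrier measured from the reactant at its lowest located minimum.

The calculation finds a 20.5 kcal/mol barrier at ωB97M-V/def2-TZVP//B3LYP-D3(BJ)/def2-SVP in the gas phase, in electronic energy, above the reactant at its lowest located minimum. With zero-point energy included, the step has an 18.4 kcal/mol barrier at ωB97M-V/def2-TZVP//B3LYP-D3(BJ)/def2-SVP in the gas phase, in electronic energy with zero-point energy, above the reactant at its lowest located minimum. Enthalpy comes to an 18.2 kcal/mol barrier at ωB97M-V/def2-TZVP//B3LYP-D3(BJ)/def2-SVP in the gas phase, in enthalpy, above the reactant at its lowest located minimum. Free energy comes out as an 18.7 kcal/mol barrier at ωB97M-V/def2-TZVP//B3LYP-D3(BJ)/def2-SVP in the gas phase, in free energy (harmonic, 1 atm), above the reactant at its lowest located minimum. For the geometry's own level, the barrier, counted from the reactant at its lowest located minimum, falls by 1.8 kcal/mol when free energy (harmonic, 1 atm) takes the place of electronic energy at B3LYP-D3(BJ)/def2-SVP in the gas phase.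

The treatment after Grimme places each vibration's entropy between that of a harmonic oscillator and that of a free rotor, the closer to the rotor the softer the vibration, while zero-point energy and enthalpy stay harmonic. With that treatment, the step has an 18.7 kcal/mol barrier at ωB97M-V/def2-TZVP//B3LYP-D3(BJ)/def2-SVP in the gas phase, in free energy (low modes after Grimme, 1 atm), above the reactant at its lowest located minimum. The standard state is the last switch: the harmonic treatment carries an 18.7 kcal/mol barrier at ωB97M-V/def2-TZVP//B3LYP-D3(BJ)/def2-SVP in the gas phase, in free energy (harmonic, 1 M), above the reactant at its lowest located minimum, and the Grimme treatment carries an 18.7 kcal/mol barrier at ωB97M-V/def2-TZVP//B3LYP-D3(BJ)/def2-SVP in the gas phase, in free energy (low modes after Grimme, 1 M), above the reactant at its lowest located minimum.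

Now the same geometries under other levels. Keeping the structures of the saddle point and of the minima on both sides as B3LYP-D3(BJ)/def2-SVP gave them, the barrier in electronic energy above the reactant at its lowest located minimum in the gas phase is 16.1 kcal/mol at B3LYP-D3(BJ)/def2-SVP, 17.4 kcal/mol at B3LYP-D3(BJ)/def2-TZVP, 18.3 kcal/mol at M06-2X/6-311+G(d,p), 16.1 kcal/mol at PBE0-D3(BJ)/def2-SVP and 20.5 kcal/mol at ωB97M-V/def2-TZVP. Taken one by one, in electronic energy in the gas phase, the change from B3LYP-D3(BJ)/def2-SVP to B3LYP-D3(BJ)/def2-TZVP//B3LYP-D3(BJ)/def2-SVP raises the barrier, counted from the reactant at its lowest located minimum, by 1.3 kcal/mol. Next, in electronic energy in the gas phase, the change from B3LYP-D3(BJ)/def2-SVP to M06-2X/6-311+G(d,p)//B3LYP-D3(BJ)/def2-SVP raises the barrier, counted from the reactant at its lowest located minimum, by 2.2 kcal/mol. And in electronic energy in the gas phase, the change from B3LYP-D3(BJ)/def2-SVP to PBE0-D3(BJ)/def2-SVP//B3LYP-D3(BJ)/def2-SVP moves the barrier, counted from the reactant at its lowest located minimum, by 0.0 kcal/mol: the two values count as about the same.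

Continuum solvent comes at the end of the list. The barrier, counted from the reactant at its lowest located minimum, rises by 4.4 kcal/mol on the way from the gas phase into a conductor-like polarizable continuum model of acetonitrile, at B3LYP-D3(BJ)/def2-SVP, in electronic energy, and the barrier, counted from the reactant at its lowest located minimum, rises by 3.9 kcal/mol on the way from the gas phase into the SMD (solvation model based on density) continuum model of acetonitrile, at B3LYP-D3(BJ)/def2-SVP, in electronic energy. For the other solvent, the barrier, counted from the reactant at its lowest located minimum, rises by 2.3 kcal/mol on the way from the gas phase into a conductor-like polarizable continuum model of toluene, at B3LYP-D3(BJ)/def2-SVP, in electronic energy, and the barrier, counted from the reactant at its lowest located minimum, rises by 1.7 kcal/mol on the way from the gas phase into the SMD (solvation model based on density) continuum model of toluene, at B3LYP-D3(BJ)/def2-SVP, in electronic energy.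

Now the far end of the path. The step has a reaction energy of -45.5 kcal/mol at B3LYP-D3(BJ)/def2-SVP in the gas phase, in electronic energy, between the minima at the two ends of the path. It also has a reaction energy of -47.0 kcal/mol at ωB97M-V/def2-TZVP//B3LYP-D3(BJ)/def2-SVP in the gas phase, in electronic energy, between the minima at the two ends of the path.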